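`CCC/[C:6](C)=[S+:7]/[O-:9].C[C:3]#[CH:1]>>CCC[C@@:6]1(C)[S:7][O:9][CH:1]=[C:3]1C`

`C/[C:6](C1OCCO1)=[S+:7]\[O-:9].C[C:3]#[CH:1]>>C[C@:6]1(C2OCCO2)[S:7][O:9][CH:1]=[C:3]1C`

Read from left to right, both reactions drawn here are of one class: each is a 1,3-dipolar cycloaddition of a sulfine (a thiocarbonyl oxide) to an alkyne.

One group is swapped between the two sulfines: on C6, the propyl member carries a propyl chain, and the 1,3-dioxolan-2-yl member carries a 1,3-dioxolan-2-yl ring. The chain is attached through its methylene end. The ring has five atoms, two of them oxygens, and is attached through the carbon between those oxygens. C6 also carries a methyl group in both members. In each sulfine, C6 is double-bonded to S7 and S7 carries O9; the drawing puts the positive charge on S7 and the negative charge on O9. The partner in both is propyne: C1 is the terminal carbon with its hydrogen, C3 is the internal carbon with the methyl group, and C3-C1 is the triple bond. In both reactions, two bonds form: C6-C3 and O9-C1. C6-S7 drops to a single bond, and C3-C1 is drawn as a double bond in the product. The varied group stands directly on C6, an atom that takes on a new bond, and it stays there in the product. Each product is a neutral five-membered ring of C6, S7, O9, C1 and C3. Its C6 has four single bonds: to S7, C3, the methyl group and the varied group.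

Gaps of 1.0 kcal/mol or less are left uncalled; no structure is optimised anew in the solvent model: the geometries are the gas-phase ones; all barriers here are electronic energies from one level, B3LYP-D3(BJ)/def2-SVP; the zero of both barriers is the separated molecules.

The propyl member's barrier stands at 18.0 kcal/mol and the 1,3-dioxolan-2-yl member's at 16.6 kcal/mol in the gas phase: the two lie 1.4 kcal/mol apart, and the 1,3-dioxolan-2-yl member has the lower barrier.

The barriers in a conductor-like polarizable continuum model of toluene are 19.8 kcal/mol for the propyl member and 18.2 kcal/mol for the 1,3-dioxolan-2-yl member; the gap is 1.6 kcal/mol, and the lower barrier is the 1,3-dioxolan-2-yl member's.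

Between the gas phase and the conductor-like model of toluene the two barriers move by +1.8 kcal/mol (the propyl member) and +1.6 kcal/mol (the 1,3-dioxolan-2-yl member); the 1,3-dioxolan-2-yl member's barrier less the propyl member's makes a gap of -1.4 kcal/mol before the change and of -1.6 kcal/mol after, a move of 0.2 kcal/mol.

For the 562 pairs counted in this class, which 457 reactions make up, the same change of medium moves a barrier by 1.6 kcal/mol in the median and a pair's gap by 0.2 kcal/mol, sizes without sign; eight of ten gaps move by 0.5 kcal/mol or less; where the gap is called in the gas phase, in 276 pairs, the order holds in the conductor-like model of toluene in 243, turns in none and is too close to call in 33; this pair is among those counted.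

Where a further pair of the class comes in, the estimate of the gap in the conductor-like model of toluene is the gap in the gas phase, to within 0.5 kcal/mol in eight cases of ten; a single barrier is another matter: its median move, 1.6 kcal/mol, is at least twice the gap's, 0.2 kcal/mol; what is counted is what the change of medium does to a pair's gap, not the error of the continuum model.

This pair's own move of the gap, 0.2 kcal/mol, lies within the 0.5 kcal/mol that covers eight cases of ten; the 1,3-dioxolan-2-yl member has the lower barrier in the gas phase and in the conductor-like model of toluene alike: the order holds.

How often such an estimate holds was counted on some computed cases of the class; for further cases it may hold less often.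

Oxidised sulfur needs a larger basis than def2-SVP. The gas-phase barriers are better taken from ωB97M-V/def2-TZVP, which on the same geometries gives 27.8 kcal/mol for the propyl member and 27.3 kcal/mol for the 1,3-dioxolan-2-yl member.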